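`O=[C:2]=[CH:4]C(F)(F)F.C[C:9](F)=[C:7]=O`

Which bonds have to be made, and which have to lose a bond order, among C2, C4, C7 and C9 in `O=[C:2]=[CH:4]C(F)(F)F.C[C:9](F)=[C:7]=O>>C[C@@:9]1(F)[C:2](=O)[C@H:4](C(F)(F)F)[C:7]1=O`?

As drawn, from left to right, this step is a [2+2] cycloaddition of two ketenes to a cyclobutane-1,3-dione.

What are the two molecules at the start? The first ketene, `O=[C:2]=[CH:4]C(F)(F)F`, is a short chain of oxygen, C2 and C4. C2 is double-bonded to its oxygen on one side and to C4 on the other. C4 bears a hydrogen atom and a trifluoromethyl group. The second ketene, `C[C:9](F)=[C:7]=O`, is built on the same plan from oxygen, C7 and C9. C7 is double-bonded to its oxygen and to C9. C9 bears a methyl group and a fluorine atom, and it has no hydrogen.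

Which atoms of the two molecules are joined? Two bonds form: C4-C7 and C2-C9. Each of them links the carbon that carries oxygen in one ketene to the carbon that carries the substituents in the other. C2 and C7 are never joined to each other, and neither are C4 and C9.

What happens to the double bonds already present? C4-C2 drops to a single bond, and C9-C7 drops to a single bond. No bond breaks as drawn. Each oxygen stays double-bonded to its carbon on both sides of the arrow.

What is new in the product, `C[C@:9]1(F)[C:7](=O)[C@@H:4](C(F)(F)F)[C:2]1=O`? It has a four-membered ring of carbon atoms, in the sequence C9, C2, C4, C7. C2 and C7 are its two ketone carbons, opposite each other across the ring. C4 and C9 are now stereocentres, each drawn with a defined configuration.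

In this class two molecules meet at the saddle point; level, geometries and harmonic frequencies: B3LYP-D3(BJ)/def2-SVP, gas phase; both barriers count from the separated molecules.

The energy that vibrations keep at absolute zero, the zero-point energy, differs between starting point and saddle point: that difference is added.

9.0 kcal/mol in electronic energy, 10.2 kcal/mol with zero-point energy: a correction of +1.2 kcal/mol.

99 reactions counted for the class: a median correction of +1.2 kcal/mol, four in five between +0.7 kcal/mol and +1.7 kcal/mol.

A margin of 0.5 kcal/mol around the electronic barrier plus 1.2 kcal/mol took in at least four in five of these reactions: keep it for a further reaction.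

9.0 kcal/mol plus 1.2 kcal/mol makes 10.2 kcal/mol; computed: 10.2 kcal/mol; the gap, 0.0 kcal/mol, lies inside the margin.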